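`COC(=O)Oc1ccc[c:6]([C:2](=O)[N:3]=[N+:5]=[N-:7])c1`

Notes for later, reading the groups at the reacting atoms off the drawing: C2 is a carbonyl carbon, bonded to its oxygen, to the ring carbon C6 and to N3, and N3 is the inner nitrogen of the azide chain N3, N5, N7. As drawn: `COC(=O)Oc1ccc[c:6]([C:2](=O)[N:3]=[N+:5]=[N-:7])c1>>COC(=O)Oc1ccc[c:6]([N:3]=[C:2]=O)c1.[N:5]#[N:7]`. As drawn, from left to right, this step is a Curtius rearrangement.

The reactant is an acyl azide on a benzene ring. In the chain, N5 carries a formal positive charge and the terminal N7 a formal negative charge, with a double bond drawn for N3-N5 and another for N5-N7. C6 is a six-membered-ring carbon with no hydrogen on it, and each of its two ring neighbours bears a hydrogen. One of those neighbours links C6 to the ring carbon that carries the second substituent, a methyl carbonate group joined to the ring through oxygen. That group has no labelled atom, and it stands unchanged on both sides of the arrow. The carbonyl oxygen on C2 has no label either.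

Now the changes, all in the same step. C6-C2 breaks, N3-N5 breaks, and C6-N3 forms: the ring carbon has traded its carbon neighbour for a nitrogen. C2-N3 rises to a double bond, and N5-N7 rises to a triple bond. What is new on the right is an isocyanate group on the ring at C6, with N3 as its ring-bound atom, and a free molecule of dinitrogen built from N5 and N7.

The geometries come from B3LYP-D3(BJ)/def2-SVP; the barriers, electronic energies in the gas phase, count from the reactant at its lowest located minimum. From M06-2X/def2-TZVP to ωB97M-V/def2-TZVP this step's barrier goes from 36.0 kcal/mol to 31.9 kcal/mol: by -4.1 kcal/mol. The class's own record, 203 steps computed alike: a median move of -3.8 kcal/mol, eight of ten from -4.3 kcal/mol to -3.4 kcal/mol: this step lies inside that span. A next step of this class computed alike: its barrier at M06-2X/def2-TZVP plus the class's median, give or take 0.5 kcal/mol, is what to expect at ωB97M-V/def2-TZVP: it held in eight of ten or more of these steps. Held against this step: the sum, 32.2 kcal/mol, lies 0.3 kcal/mol from the barrier at ωB97M-V/def2-TZVP, 31.9 kcal/mol: inside the allowance.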